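Question: in `N#Cc1cnn2c1nc(Nc1c(F)cc(c(N(C[CH:2]=[CH2:9])C(C)=O)[c:6]1)C)cc2NC1COC1>>N(C1COC1)c1cc(nc2n1ncc2C#N)Nc1c(F)cc(C)c2[c:6]1[CH2:9][CH:2]CN2C(=O)C`, how long is the forming bond at the saddle point, and how large is the barrier?

C6 is the radical carbon of the arene. One of its ring neighbours carries the nitrogen of the acetamide, and the other carries the amino group that links to the fused bicyclic heterocycle. The same nitrogen bears the allyl group, in which the methylene on nitrogen is joined to C2, and C2 is double-bonded to the terminal methylene C9. On the ring, the methyl group and the fluorine stand at a distance from C6. One bond forms, C9-C6, and C9-C2 falls to a single bond, which leaves the unpaired electron on C2 in the product. As drawn, the step is an attack of an aryl radical on an allyl group that makes a six-membered ring.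

The forecaster reasoned that an aryl radical was very reactive and that trading a weak pi bond for a strong carbon-carbon bond should release much energy. From this one would expect an early transition state with a long forming bond. The forecaster argued that the tether through nitrogen would have to reach around to C9, and it thought that the chain would have to rotate toward the plane of the radical orbital. Both demands should add energy to the barrier of a simple addition. The tether should also pull the partners together, and that should leave the forming bond slightly shorter than in an unconstrained addition.

The optimised reactant has C9-C2 at 1.32 Å in the path's first minimum. The saddle point shows C9-C6 at 2.34 Å in the transition state, beside C9-C2 measuring 1.35 Å at the transition state. For the forming bond, the guess of 2.32 Å for C9-C6 is 0.02 Å shorter than the calculated value. The product has C9-C6 measuring 1.51 Å at the end of the path, beside C9-C2 at 1.49 Å at the product end.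

Now the energies. Numbers mean gas-phase electronic energy, measured from the minimum on the reactant side. Behind both geometries and energies stands OrbMol v2, which is a neural network potential. This step has a barrier that comes to 5.0 kcal/mol. The blind guess of 8.0 kcal/mol for the barrier lies 3.0 kcal/mol over the calculated value. For the step as a whole, the calculation finds a reaction energy of -38.0 kcal/mol between the minima at either end. The barrier belongs to one initial conformer. The potential approximates ωB97M-V/def2-TZVPD.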